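Step for today: `O=[C:3]1[C@@H:1]2[C@H](c3nccs3)C[C@@H:5]([CH:4]=[CH:6]2)[O:9]1>>O=[C:3]=[O:9].c1csc([C@@H]2C[CH:5]=[CH:4][CH:6]=[CH:1]2)n1`.

The forecaster reasoned at once that the bridging lactone unit would leave as carbon dioxide and that the remaining ring would relax into a conjugated diene. The step drawn here, read from left to right, is a retro-Diels-Alder loss of carbon dioxide from the bicyclic adduct of a 2-pyrone and an alkene.

Reading the drawing is free, so that comes next. As drawn, two bonds break, C1-C3 and C5-O9. C6-C4 drops to a single bond, while C1-C6 rises to a double bond, C4-C5 rises to a double bond and O9-C3 rises to a double bond. The methylene carbon and the carbon bearing the thiazole ring stay in the six-membered ring and take no part in the drawn changes.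

The forecaster judged that the two breaking bonds would differ in character. It argued that C1-C3 should be the more stretched bond at the transition state. It reasoned that a developing radical or partial charge at C1 would spread into the neighbouring alkene. The forecaster thought that C5-O9 should also break readily but lag slightly. It reasoned that oxygen would hold on to electron density and that the alkene carbon C4 beside C5 would help as well. The forecaster guessed a separation at the transition state for each of the two bonds. For the energy, the forecaster reasoned that the barrier would come from two strong sigma bonds that would have to stretch before the new pi system could develop. A number for that barrier was guessed as well. The forecaster expected the transition state to be central in bond-stretching terms.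

Now the calculation. The setting, unless another is named: electronic energy, B3LYP-D3(BJ)/def2-TZVP//B3LYP-D3(BJ)/def2-SVP, the gas phase, with a barrier measured from the minimum at the reactant end of the path.

How high is the climb? The calculation gives a barrier of 29.6 kcal/mol at B3LYP-D3(BJ)/def2-TZVP//B3LYP-D3(BJ)/def2-SVP in the gas phase, in electronic energy, above the minimum at the reactant end of the path. The blind forecast of 33.0 kcal/mol for the barrier in electronic energy above the minimum at the reactant end of the path at B3LYP-D3(BJ)/def2-TZVP//B3LYP-D3(BJ)/def2-SVP in the gas phase came out 3.4 kcal/mol too high. The step as a whole comes with a -14.4 kcal/mol reaction energy at B3LYP-D3(BJ)/def2-TZVP//B3LYP-D3(BJ)/def2-SVP in the gas phase, in electronic energy, between the minima at the two ends of the path.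

Geometry next, starting on the carbon side of the bridge: a C1-C3 distance of 1.53 Å at the reactant end of the path, then a C1-C3 distance of 1.79 Å at the transition state. The forecast of 2.30 Å for C1-C3 came out 0.51 Å too long. The oxygen side of the bridge has a C5-O9 distance of 1.45 Å at the reactant end of the path, then a C5-O9 distance of 2.19 Å at the transition state. The forecast of 2.05 Å for C5-O9 came out 0.14 Å too short, which counts as a hit.

How far has each bond gone at the top of the climb? The charges are IAO charges and the bond orders are of Wiberg's kind, in the IAO basis, at B3LYP-D3(BJ)/def2-SVP. The two bonds that break stand at a bond order of 0.59 for C1-C3 at the transition state and a bond order of 0.27 for C5-O9. Around the ring stand a bond order of 1.27 for C1-C6 and a bond order of 1.43 for C4-C5, next to a bond order of 1.45 for C6-C4. The departing unit has a bond order of 1.52 for O9-C3.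

And the motion across the barrier? It comes with a single imaginary frequency of 522i cm-1, and of the stretching of the two breaking bonds in the imaginary mode, C1-C3 makes up 63%. The path runs in one stage, and along the path C5-O9 changes before C1-C3.

Last question, the look of the transition state. C1-C3 has made 37% of its change in bond order at the transition state, and C5-O9 has made 71% of its change in bond order. The guess that C1-C3 would be the more stretched bond, with C5-O9 lagging, does not hold. The two breaking bonds have made 54% of their change in bond order on average. The blind forecast that the transition state would be central holds: the transition state is central. With the geometries unchanged, a better level, ωB97M-V/def2-TZVP, gives this step a barrier of 38.8 kcal/mol and a reaction energy of -7.0 kcal/mol.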